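The one bond that has to break in `O=[C:7]1[CH:6]=[C:2](c2cccnc2)[CH2:8]1>>O=[C:7]=[CH:6][C:2](c1cccnc1)=[CH2:8]` is C7-C8, the ring bond between the carbonyl carbon and the methylene carbon. As drawn, from left to right, this step is an electrocyclic ring opening of a cyclobutenone to a vinylketene. The starting molecule is a four-membered ring. Nothing else is lost outright, but the drawing demands a rearrangement around the ring: C7-C6 rises to a double bond, C2-C8 rises to a double bond, and C6-C2 drops to a single bond. Now the neighbours. C7 carries the carbonyl oxygen, C6 carries one hydrogen, C8 is the methylene carbon, and C2 bears the pyridine ring, attached through a ring carbon.

Questions to keep in view. How long is the breaking bond at the saddle point? How far have the ring bonds moved by then? Does either end of the breaking bond take up charge as it opens? How high is the climb, and where does the step end?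

Start with the length: the calculation has C7-C8 measuring 1.57 Å at the reactant end of the path, and then C7-C8 measuring 2.11 Å at the transition state. Note for later: by bond order is meant the Wiberg bond order in the IAO basis, by charge the IAO charge, at B3LYP-D3(BJ)/def2-SVP. The optimised saddle point carries C7-C8 with a bond order of 0.44 at the transition state. The remaining ring bonds show C7-C6 with a bond order of 1.34, C2-C8 with a bond order of 1.31 and C6-C2 with a bond order of 1.36. On progress, C7-C8 stands at 56% of its change in bond order. This is a central transition state. As for the shape of the path, the path runs in one stage.

Next, the two ends of the breaking bond. On the carbonyl side the calculation shows C7 with a charge of 0.38 e at the reactant end of the path, and then C7 with a charge of 0.40 e at the transition state. On the methylene side it shows C8 with a charge of -0.31 e at the reactant end of the path, and then C8 with a charge of -0.39 e at the transition state.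

Now the energies. Convention for these notes: what follows is free energy (harmonic, 1 atm) at ωB97M-V/def2-TZVP on geometries from B3LYP-D3(BJ)/def2-SVP in the gas phase wherever nothing else is named, with each barrier counted from the reactant at its lowest located minimum. The climb comes out as a 26.0 kcal/mol barrier above the reactant at its lowest located minimum, in free energy (harmonic, 1 atm) at ωB97M-V/def2-TZVP//B3LYP-D3(BJ)/def2-SVP in the gas phase. The step closes with a reaction energy of -0.6 kcal/mol between the reactant and the product, each at its lowest located minimum, in free energy (harmonic, 1 atm) at ωB97M-V/def2-TZVP//B3LYP-D3(BJ)/def2-SVP in the gas phase.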